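`C[C:3]1=[N:2][CH:6]([OH:5])ON1`

A methyl group sits on C3 and a hydroxyl group, through O5, sits on the neighbouring ring position C6 across N2 in the step `C[C:3]1=[N:2][CH:6]([OH:5])ON1>>C[C:3]1([OH:5])NO[CH:6]=[N:2]1`. What changes in this step is this: a carbon-oxygen bond forms, a carbon-oxygen bond breaks, a carbon-nitrogen single bond becomes a double bond and a carbon-nitrogen double bond becomes a single bond; the class of this step holds steps that start from one molecule, taken from a public data set and computed anew, that share one pattern of such changes with it. The sorting looks at the changing bonds and at which of them share an atom, at nothing beyond in the molecule; the members hold up to 9 non-hydrogen atoms.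

The reactant is a five-membered ring of two carbons, two nitrogens and one oxygen. Besides its methyl group, C3 has a double bond to N2 and a single bond to the ring nitrogen that bears a hydrogen. That nitrogen is joined to the ring oxygen, and the ring oxygen to C6. C6 bears one hydrogen and O5, and it is also bonded to N2. N2 stands between the two carbons and bears no hydrogen. O5 bears a hydrogen and is bonded to C6 alone, with no drawn bond to C3. In this step C3-O5 forms and C6-O5 breaks. C3-N2 drops to a single bond and C6-N2 rises to a double bond. At the saddle point C3, N2, C6 and O5 make up a ring of four atoms. In the product, C3 bears the hydroxyl group and the methyl group on one carbon, and C6 bears a hydrogen as its one substituent outside the ring.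

In this class one molecule passes through the saddle point; level, geometries and harmonic frequencies: B3LYP-D3(BJ)/def2-SVP; an ideal gas, 298.15 K, 1 atm; barriers count from the minimum at the reactant end of the path. From electronic to Gibbs free energy a barrier adds three changes: zero-point energy, thermal enthalpy, and entropy times minus the temperature. A correction of -1.7 kcal/mol leads from this step's barrier of 61.2 kcal/mol in electronic energy to 59.5 kcal/mol in free energy. 66 steps of the class are counted: their median correction is -1.5 kcal/mol, and four of five run from -2.9 kcal/mol to -0.5 kcal/mol; this step's correction lies inside that range. An estimate for a further step of the class: its electronic barrier with 1.5 kcal/mol taken off, give or take 1.4 kcal/mol; at least four counted steps in five bear that out. Tried on this step: 61.2 kcal/mol with 1.5 kcal/mol taken off comes to 59.7 kcal/mol; the calculation gives 59.5 kcal/mol: 0.2 kcal/mol off, inside the margin.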